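`CC(=O)N(C)[C:1]1=[CH:10][C@@H:11]2[CH2:3][CH2:7][C@H:8]1[C:5](C#N)=[C:2]2C#N`

Notes on the ethene loss, for when I come back to this. Start with the groups. The skeleton is bicyclic, with two bridgeheads, C8 and C11, each carrying one hydrogen, and three two-carbon bridges between them; any two bridges with the bridgeheads make a six-membered ring. One bridge is the double bond C10-C1: C1 is bonded to C8 and carries the amide nitrogen, which also bears a methyl and an acetyl group, and C10 is bonded to C11 and carries a hydrogen. The second bridge is the double bond C5-C2, with one cyano group on each carbon; C5 is bonded to C8 and C2 to C11. The third bridge is C7-C3, two methylene groups with no substituents, C7 bonded to C8 and C3 bonded to C11.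

The reaction as drawn: `CC(=O)N(C)[C:1]1=[CH:10][C@@H:11]2[CH2:3][CH2:7][C@H:8]1[C:5](C#N)=[C:2]2C#N>>CC(=O)N(C)[c:1]1[cH:10][cH:11][c:2](C#N)[c:5](C#N)[cH:8]1.[CH2:3]=[CH2:7]`

Reading across the arrow, the methylene bridge leaves as ethene, and the other two bridges stay with the bridgeheads in a benzene ring that keeps the amide group and both cyano groups. C11-C3 and C8-C7 break, and C7-C3 rises to a double bond. That pair of carbons is the ethene. On the ring side, C11-C10, C11-C2, C1-C8 and C8-C5 gain double-bond character. C8 and C11 each keep their hydrogen, so no hydrogen moves anywhere. No new bond between separate atoms appears in this retro-Diels-Alder step: two bonds break, and everything else is a change of bond order. In the product the cyano groups stand on the neighbouring ring carbons C2 and C5, and C8 lies between C5 and C1, the carbon with the amide nitrogen. What remains to ask is how high the barrier for this step is.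

No structure was relaxed in a solvent: each number there rests on single points at the gas-phase geometries and is set against the gas phase; energies are electronic, at B3LYP-D3(BJ)/def2-SVP, the barrier counted from the minimum at the reactant end of the path; 0.5 kcal/mol or less counts as about the same.

The calculation finds a barrier of 29.3 kcal/mol in the gas phase.

For acetonitrile, the conductor-like model lowers the barrier by 0.2 kcal/mol; SMD raises it by 0.7 kcal/mol: the first counts as about the same as in the gas phase.

For toluene, the conductor-like model lowers the barrier by 0.1 kcal/mol; SMD raises it by 0.8 kcal/mol: the first counts as about the same as in the gas phase.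

Between the two solvents in the conductor-like model the barrier differs by 0.1 kcal/mol, which counts as about the same.

By charge is meant the IAO charge.

The labelled atoms are the ring carbons C1, C10, C11, C2, C5 and C8 and the methylene carbons C3 and C7: C11-C3 and C8-C7 break, C7-C3 rises to a double bond, C11-C10, C11-C2, C1-C8 and C8-C5 gain double-bond character, and C10-C1 and C5-C2 give up double-bond character.

Signs aside, the labelled atoms bear about as much charge at the transition state as at the reactant end of the path.

In every 100 steps computed alike whose labelled atoms bear about as much charge, signs aside, at the transition state, acetonitrile in the conductor-like model lowers the barrier in 46, raises it in 18 and leaves it about the same in 36: this step belongs to the 36 with about the same barrier; in SMD acetonitrile raises this step's barrier.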